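Which bonds have to be made and broken when the two molecules in `[CH2:1]=[S+:6][O-:9].c1coc([C:5]2=[CH:2]CCC2)n1>>c1coc([C@@:5]23CCC[C@@H:2]2[CH2:1][S:6][O:9]3)n1` combine?

The step drawn here, read from left to right, is a 1,3-dipolar cycloaddition of a sulfine (a thiocarbonyl oxide) to an alkene.

Two bonds form, C1-C2 and O9-C5. No bond is lost outright: C1-S6 drops to a single bond, and C2-C5 drops to a single bond. Now take the molecules one at a time. In the sulfine, C1 is a methylene end doubly bonded to S6; S6 bears the positive formal charge and O9, its terminal neighbour, bears the negative one. The alkene is a cyclopentene whose double bond joins C2 and C5. C2 carries one hydrogen and a ring methylene. C5 carries a ring methylene and an oxazole ring, attached through the oxazole carbon that stands between that ring's oxygen and nitrogen. The product is one bicyclic molecule. Its new ring has five atoms, C1, C2, C5, O9 and S6, and it shares the C2-C5 bond with the five-membered carbocycle from the alkene. S6 and O9 carry no formal charge in the product, and the neighbours of S6 are C1 and O9. C5 is bonded to four non-hydrogen atoms: O9, C2, a ring methylene carbon and the oxazole carbon. C2 and C5 are stereocentres as drawn.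

Both levels are run on one set of geometries, from B3LYP-D3(BJ)/def2-SVP; the energies are electronic, in the gas phase; reaction energies are differences between the separate, relaxed molecules of the two sides. This step's reaction energy reads -42.6 kcal/mol at B3LYP-D3(BJ)/def2-SVP and -35.7 kcal/mol at ωB97M-V/def2-TZVP; the shift is +6.9 kcal/mol. In this class, with 512 steps counted, the median shift is +8.1 kcal/mol, with eight of ten between +6.5 kcal/mol and +9.6 kcal/mol; not among those counted, this step lies inside that span. With a further step of this class in hand, its reaction energy at B3LYP-D3(BJ)/def2-SVP plus 8.1 kcal/mol stands for the one at ωB97M-V/def2-TZVP, usually to within 1.6 kcal/mol, as far as that span reaches from the median; such a margin covers the move from one level to the other and says nothing of the error left at the second. For this step the rule yields -42.6 kcal/mol plus 8.1 kcal/mol, that is -34.5 kcal/mol; the value computed at ωB97M-V/def2-TZVP is -35.7 kcal/mol; 1.2 kcal/mol apart, inside the margin.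

How often such an estimate holds was counted on some computed cases of the class; for further cases it may hold less often.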